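Which bonds does the step `C[N+:3](=[CH2:9])[C-:1](CC#N)[CH:8]=[C:10](C)[CH3:2]>>C[N:3]([CH3:9])/[C:1](CC#N)=[CH:8]\[C:10](C)=[CH2:2]` make and break, and what does the calculation give for its reaction energy? The step drawn here, read from left to right, is a [1,6] shift of hydrogen from a methyl group, cis to the dipole on the far carbon of the vinyl group, to the methylene end of a vinyl azomethine ylide, giving an N-methyl-1-aminodiene. H2-C9 has to be made and H2-C2 has to be broken, with H2 passing from the carbon C2 to the carbon C9. The reactant `[CH2:9]=[N+:3](C)[C-:1]([CH:8]=[C:10](C)[CH3:2])CC#N` is a neutral molecule with two formal charges, the positive one on N3 and the negative one on C1. N3 carries a methyl group, and C1 carries the cyanomethyl group. C9 is a methylene carbon with two hydrogens, joined to N3 by a drawn double bond. C2 is a methyl carbon with three hydrogens, H2 among them, and C10 carries a second methyl group beside it. The product `[CH2:2]=[C:10](C)/[CH:8]=[C:1](/CC#N)[N:3](C)[CH3:9]` is a neutral amine and diene with formal charges on none of its atoms. C9 is now a methyl carbon with three hydrogens, the former H2 among them, and C2 is a methylene carbon with two. N3-C9 drops to a single bond, so N3 is a tertiary amine nitrogen carrying two methyl groups. C8-C1 rises to a double bond and C10-C8 drops to a single bond. C2-C10 rises to a double bond, and this bond and C8-C1 are the two double bonds of the diene. The drawing places N3 and C10 cis across C8-C1. Energies, geometries and harmonic frequencies alike come from B3LYP-D3(BJ)/def2-SVP, gas phase; the two reaction energies told here are taken between the reactant and the product, each at its lowest located minimum, as the product side's energy less the reactant side's; in this class one molecule becomes another; each species counts as an ideal gas at 1 atm, 298.15 K; what is called the entropy term is minus the temperature times the change of entropy: plus where entropy is lost, minus where it is gained. In electronic energy the reaction energy is -19.1 kcal/mol, in free energy -18.9 kcal/mol: this step's correction comes to +0.2 kcal/mol. The correction splits into +0.5 kcal/mol from zero-point energy and thermal enthalpy and -0.3 kcal/mol from the entropy term. Whatever the class, over 17,607 computed steps in which one molecule becomes another, the largest with 26 non-hydrogen atoms, the corrections have their median at +0.1 kcal/mol; -1.6 kcal/mol to +3.1 kcal/mol holds four in five; so the rule by the count of molecules reads, for a step of no known class: its electronic reaction energy unchanged, with 3.0 kcal/mol as the margin. Narrowed to this class (127 counted steps) the median correction is +1.4 kcal/mol and four in five fall between +0.3 kcal/mol and +2.5 kcal/mol; this step lies under that range. The class's own rule puts the reaction energy in free energy of a further step of the class at its electronic reaction energy plus 1.4 kcal/mol, margin 1.1 kcal/mol, that range's farthest reach from its median, which covers at least four in five of the counted steps; neither margin says how accurate a reaction energy is at this level: each measures the spread of the correction; a class whose margin is over half of its median (1.1 kcal/mol on 1.4 kcal/mol) settles the correction's sign in four cases of five and leaves its size between +0.3 kcal/mol and +2.5 kcal/mol: the sign carries over, the amount does not. This step by the count of molecules: -19.1 kcal/mol unchanged, against -18.9 kcal/mol from the calculation, a gap of 0.2 kcal/mol, inside the count's margin of 3.0 kcal/mol. The class's rule yields -19.1 kcal/mol plus 1.4 kcal/mol, that is -17.7 kcal/mol, and leaves 1.2 kcal/mol to the computed -18.9 kcal/mol: outside the class's margin of 1.1 kcal/mol; on this step the rule by the count of molecules is the closer of the two.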